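`C/[CH:1]=[C:4](N)/[N:9]=[C:2](/N)[CH2:8]C`

Student: When the ethyl carbon C8 moves from C2 to C1 in `C/[CH:1]=[C:4](N)/[N:9]=[C:2](/N)[CH2:8]C`, how high is the climb, and what does the transition state look like?

Tutor: Let me begin with a forecaster who saw only the drawn structures and no number. The forecaster thought at once of a shift of a saturated alkyl group across a four-atom span. The forecaster reasoned that the carbon left behind would keep only two substituents, both nitrogen, and would be a carbene. It reasoned that the two nitrogen lone pairs would steady this carbene, but that making it from a valence-satisfied amidine should still cost energy. The product was therefore expected to lie above the reactant, and the transition state was expected to sit late. On the barrier, the forecaster argued that such a shift would find no favourable orbital pathway. The forecaster reasoned that the migrating carbon would have neither lone pairs nor a pi system to bridge the gap. The amino groups on C4 and C2 were expected to help somewhat, yet the forecaster judged that they would not spare the cost of pulling a strong carbon-carbon bond apart. The forecaster concluded that the barrier should be very high. For the geometry, the forecaster pictured the migrating carbon bridged between the two ends but displaced toward C1. The forming bond was expected to be already fairly short, while the breaking bond should be stretched further.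

Now keep the labelled reaction in front of you: `C/[CH:1]=[C:4](N)/[N:9]=[C:2](/N)[CH2:8]C>>C[CH:1](/[C:4](N)=[N:9]\[C-:2]=[NH2+])[CH2:8]C`. As drawn, C8-C1 forms and C8-C2 breaks. Next to them, C4-C1 and C2-N9 drop to single bonds, and C4-N9 and the bond from C2 to its amino nitrogen rise to double bonds. C2 ends with a formal negative charge beside a positively charged nitrogen.

Geometry comes before energy. The bond to be given up begins as C8-C2 measuring 1.52 Å at the reactant end of the path. At the saddle point the optimised structure shows C8-C1 measuring 2.18 Å at the transition state. The forecast of 2.10 Å for C8-C1 came out 0.08 Å too short, which counts as a hit. The other contact of the migrating carbon appears as C8-C2 measuring 2.27 Å. On that distance, the forecast of 2.25 Å for C8-C2 came out 0.02 Å too short, which counts as a hit.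

How far have the bonds come at that point? A convention is needed here: the bond orders are of Wiberg's kind, in the IAO basis and the charges are IAO charges, at B3LYP-D3(BJ)/def2-SVP. Counted this way, C8-C1 has made 47% of its change in bond order at the transition state, and C8-C2 has made 62% of its change in bond order. The backbone stands at a bond order of 1.30 for C4-C1 and a bond order of 1.35 for C4-N9. Across the migrating pair, on average the two forming and breaking bonds stand at 54% of their change in bond order. As for the place of the saddle point on the path, the blind forecast that the transition state would be late does not hold: the transition state is central.

Then the energies, again with a convention: the level is M06-2X/def2-TZVP//B3LYP-D3(BJ)/def2-SVP in the gas phase and the energies are given in electronic energy, unless something else is named; a barrier is counted from the minimum at the reactant end of the path. Between the two ends the calculation finds a 24.9 kcal/mol reaction energy in electronic energy between the minima at the two ends of the path at M06-2X/def2-TZVP//B3LYP-D3(BJ)/def2-SVP in the gas phase. On the geometry's own functional the climb comes out as a barrier of 75.5 kcal/mol in electronic energy above the minimum at the reactant end of the path at B3LYP-D3(BJ)/def2-SVP in the gas phase. A second functional on the same geometries yields a barrier of 80.6 kcal/mol in electronic energy above the minimum at the reactant end of the path at ωB97M-V/def2-TZVP//B3LYP-D3(BJ)/def2-SVP in the gas phase. The reference value of this answer is a barrier of 80.8 kcal/mol in electronic energy above the minimum at the reactant end of the path at M06-2X/def2-TZVP//B3LYP-D3(BJ)/def2-SVP in the gas phase. The blind forecast of 57.0 kcal/mol for the barrier in electronic energy above the minimum at the reactant end of the path at M06-2X/def2-TZVP//B3LYP-D3(BJ)/def2-SVP in the gas phase came out 23.8 kcal/mol too low.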